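The methoxymethyl member, then the acetoxy member: `COC[C:5](=[CH2:4])[CH2:7][O:6][C:2](SC)=[S:9]>>COC[C:5]([CH2:4][S:9][C:2](SC)=[O:6])=[CH2:7]` and `CS[C:2]([O:6][CH2:7][C:5](OC(C)=O)=[CH2:4])=[S:9]>>CS[C:2](=[O:6])[S:9][CH2:4][C:5](OC(C)=O)=[CH2:7]`.

The pair shown is made of two reactions of a single class: from left to right as drawn, a [3,3] rearrangement of an O-allylic thiono compound to the S-allylic thiolo compound, drawn as one step each time.

One group separates the two reactions: C5 carries a methoxymethyl group in the methoxymethyl member, bonded through its methylene carbon, and an acetoxy group in the acetoxy member, bonded through its single-bonded oxygen. On the left-hand side of each reaction, the reacting atoms form the open chain S9, C2, O6, C7, C5, C4, with C2 also bearing a methylsulfanyl group and C4 as the terminal methylene. On the right-hand side, the same six atoms form the chain O6, C2, S9, C4, C5, C7, with the methylsulfanyl group still on C2 and C7 as the terminal methylene. The bond changes are the same in both members. S9-C4 is a new bond on the right-hand side, and O6-C7 is lost. C2-O6 rises to a double bond, and C7-C5 rises to a double bond. S9-C2 drops to a single bond, and C5-C4 drops to a single bond. The changed group sits on C5 on both sides: on an atom whose own bonds change, and next to C4 and C7, the carbons of the bonds that form and break.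

Only the level changes; the reaction energies stay electronic and in the gas phase; for both members the reaction energy is taken between the reactant and the product, each at its lowest located minimum, right-hand side less left-hand side; at neither level is a structure relaxed again: reactants and products stand as optimised at B3LYP-D3(BJ)/def2-SVP; two reaction energies within 1.0 kcal/mol of each other are too close to call; otherwise the more negative one is named as the lower.

Taken at B3LYP-D3(BJ)/def2-SVP, the reaction energy is -12.9 kcal/mol in the methoxymethyl member's case and -15.0 kcal/mol in the acetoxy member's: the acetoxy member is lower in reaction energy by 2.1 kcal/mol.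

At ωB97M-V/def2-TZVP, -15.0 kcal/mol is computed as the reaction energy of the methoxymethyl member, -16.3 kcal/mol as that of the acetoxy member; the difference comes to 1.3 kcal/mol, and the lower value belongs to the acetoxy member.

The difference, the acetoxy member's reaction energy less the methoxymethyl member's, is what a formal exchange would cost or give: the acetoxy member's reaction forwards together with the methoxymethyl member's backwards.

From B3LYP-D3(BJ)/def2-SVP to ωB97M-V/def2-TZVP, -2.1 kcal/mol is the shift of the methoxymethyl member's reaction energy and -1.3 kcal/mol that of the acetoxy member's; the difference reads -2.1 kcal/mol at B3LYP-D3(BJ)/def2-SVP and -1.3 kcal/mol at ωB97M-V/def2-TZVP and so changes by 0.8 kcal/mol.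

Within the class (143 counted pairs from 121 reactions), this change of level shifts a reaction energy by 1.5 kcal/mol and the difference within a pair by 0.4 kcal/mol, median sizes; in eight pairs out of ten the difference changes by at most 0.7 kcal/mol; a lower member can be named at B3LYP-D3(BJ)/def2-SVP in 64 pairs: at ωB97M-V/def2-TZVP the same member is lower in 50, the other in none, and the call is too close in 14; that count includes this pair.

Given a further pair from this class, take the difference at ωB97M-V/def2-TZVP to be its value at B3LYP-D3(BJ)/def2-SVP: within 0.7 kcal/mol of that value eight times out of ten; in 50 of the 64 ranked pairs the lower member stays the same; the 0.4 kcal/mol of a difference compares with 1.5 kcal/mol for a reaction energy on its own: at least double; agreement between the two settings is counted; the accuracy of either level is a separate matter.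

Carried over unchanged, this pair's difference would be off by 0.8 kcal/mol, outside the 0.7 kcal/mol allowed; the ranking is the same both times: the acetoxy member lies lower at B3LYP-D3(BJ)/def2-SVP and at ωB97M-V/def2-TZVP.

How often such an estimate holds was counted on some computed cases of the class; for further cases it may hold less often.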